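A ketone carbonyl has two different neighbours here: on one side a carbon that carries a diazo group, on the other a stereogenic carbon with a methyl group, a hydrogen and a trifluoromethoxy group. The reaction as drawn is `C[C@H:1](OC(F)(F)F)[C:6](=O)[CH:7]=[N+:9]=[N-:5]>>C[C@H:1](OC(F)(F)F)[CH:7]=[C:6]=O.[N:9]#[N:5]`.

The step drawn here, read from left to right, is a Wolff rearrangement.

Which atom carries what in the reactant `C[C@H:1](OC(F)(F)F)[C:6](=O)[CH:7]=[N+:9]=[N-:5]`? C6 is the carbonyl carbon, with a double bond to its oxygen and single bonds to C1 and C7. C1 is the stereocentre, joined through oxygen to the trifluoromethyl group. C7 bears one hydrogen and a double bond to N9. N9 carries the formal positive charge and N5 the formal negative charge, and the chain of C7, N9 and N5 ends at N5.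

Which bonds break? Two, as drawn. C1-C6 breaks, which separates the stereocentre from the carbonyl carbon. C7-N9 breaks, and both drawn bonds between these two atoms are lost.

Which bond forms? One: C1-C7 forms, a new carbon-carbon bond between the stereocentre and the former diazo carbon.

Which bonds change their order? C6-C7 rises to a double bond. N9-N5, drawn as a double bond between the two charged nitrogens, is a triple bond in `N#N`, the neutral dinitrogen that is the other product.

What is new in the product `C[C@@H:1]([CH:7]=[C:6]=O)OC(F)(F)F`? C7 now bears C1, its hydrogen and a double bond to C6, and C6 bears double bonds to C7 and to oxygen: a ketene unit. In the labelled drawing the stereo mark at C1 stands as it did, with C7 in the position of C6. The methyl and trifluoromethoxy groups stay on C1, where the reactant has them.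

B3LYP-D3(BJ)/def2-SVP for energies, geometries and harmonic frequencies alike, an ideal gas at 298.15 K and 1 atm; in this class one molecule passes through the saddle point, and barriers count from the reactant at its lowest located minimum. Added here are the changes in zero-point energy and thermal enthalpy and the entropy term, which is minus the temperature times the change in entropy. A correction of -4.0 kcal/mol leads from 48.8 kcal/mol in electronic energy to 44.8 kcal/mol in free energy. One molecule keeps its translation and nearly all its rotation: the entropy term alone comes to -1.0 kcal/mol. 104 reactions of the class are counted: their median correction is -4.9 kcal/mol, and four of five run from -5.6 kcal/mol to -3.6 kcal/mol; here it lies inside that range. Among these reactions a correction of -4.9 kcal/mol brought the electronic barrier to the one in free energy, within a margin of 1.3 kcal/mol, in at least four cases in five. 48.8 kcal/mol less 4.9 kcal/mol leaves 43.9 kcal/mol; computed: 44.8 kcal/mol; the gap, 0.9 kcal/mol, lies inside the margin. With the geometries unchanged, a better level, ωB97M-V/def2-TZVP, gives this step an electronic barrier of 40.0 kcal/mol.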